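`CC(=O)[N-:6][N+:3](C)=[CH2:4].C/[CH:8]=[CH:1]/C=O>>CC(=O)[N:6]1[N:3](C)[CH2:4][C@@H:1](C=O)[C@@H:8]1C`

`CC(=O)[N-:6][N+:3](C)=[CH2:4].CS(=O)(=O)/[CH:1]=[CH:8]/C>>CC(=O)[N:6]1[N:3](C)[CH2:4][C@@H:1](S(C)(=O)=O)[C@@H:8]1C`

The pair shown is made of two reactions of a single class: each time, from left to right as drawn, a 1,3-dipolar cycloaddition of an azomethine imine to an alkene.

The single change between the two reactions is the group on C1: a formyl group in the formyl member, a methylsulfonyl group in the methylsulfonyl member. On the left-hand side of each stand two separate molecules. One is the azomethine imine, common to both members: N6 carries an acetyl group and a negative formal charge, N3 carries a methyl group and a positive formal charge, and N3 is doubly bonded to the methylene carbon C4. The other is an alkene with the double bond C1-C8, where C8 bears a methyl group and C1 bears the varied group. The right-hand side of each is one molecule with a five-membered ring. Its ring atoms, in order, are N6, N3, C4, C1 and C8. The right-hand side has two bonds that the left-hand side lacks, C4-C1 and N6-C8. C4-N3 drops to a single bond, C1-C8 drops to a single bond, and both formal charges are gone. The varied group stands directly on C1, an atom whose bonds change: on the left-hand side on an alkene carbon, on the right-hand side on a ring carbon bonded to C4 and C8.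

Only the kind of energy changes; level and medium stay B3LYP-D3(BJ)/def2-SVP and the gas phase; the same structures, optimised at B3LYP-D3(BJ)/def2-SVP, are used for both kinds of energy, and the harmonic frequencies come from that level; a difference of 1.0 kcal/mol or less is too close to call; above that, the lower reaction energy is the more negative or less positive one; a reaction energy is, for both members, the difference between the separate, relaxed molecules of the two sides, left-hand side subtracted from right-hand side; in the zero-point-corrected energy each molecule's electronic energy is raised by the zero-point energy of its harmonic vibrations. For the reaction energy in electronic energy the calculation returns -42.8 kcal/mol for the formyl member and -50.7 kcal/mol for the methylsulfonyl member: the methylsulfonyl member is lower in reaction energy by 7.9 kcal/mol. Taken in the zero-point-corrected energy, the reaction energy is -38.3 kcal/mol in the formyl member's case and -46.0 kcal/mol in the methylsulfonyl member's; the two differ by 7.7 kcal/mol, with the methylsulfonyl member the lower. The difference, the methylsulfonyl member's reaction energy less the formyl member's, is itself a reaction energy: that of a formal exchange, the methylsulfonyl member's reaction run forwards and the formyl member's run backwards. As the kind of energy changes, the formyl member's reaction energy shifts by +4.5 kcal/mol, the methylsulfonyl member's by +4.7 kcal/mol; the difference between the two changes by 0.2 kcal/mol, from -7.9 kcal/mol to -7.7 kcal/mol. For this class the count runs over 288 pairs, which draw on 303 reactions: this change of the kind of energy shifts a reaction energy by 4.9 kcal/mol and the difference within a pair by 0.2 kcal/mol, median sizes; in eight pairs out of ten the difference changes by at most 0.5 kcal/mol; ranking is possible in electronic energy for 200 pairs: in the zero-point-corrected energy the ranking comes out the same in 184, opposite in none, too close to call in 16; the pairs counted for the class include this pair. If a further pair from the class is to be judged, take the difference in the zero-point-corrected energy to be its value in electronic energy: within 0.5 kcal/mol of that value eight times out of ten; the lower member stays the lower in 184 of 200 pairs that can be ranked; single reaction energies are shifted at least twice as much, 4.9 kcal/mol against 0.2 kcal/mol in the median; agreement between the two settings is counted; the accuracy of the harmonic treatment is a separate matter. Carried over unchanged, this pair's difference would be off by 0.2 kcal/mol, within the 0.5 kcal/mol allowed; the ranking is the same both times: the methylsulfonyl member lies lower in electronic energy and in the zero-point-corrected energy.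

How often such an estimate holds was counted on some computed cases of the class; for further cases it may hold less often.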